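`[CH:3]#[N+:4][NH-:6].O=[N+]([O-])/[CH:1]=[CH:7]/C1CC1`

The alkene carries a nitro group on C1 and a cyclopropyl group on C7, each of these carbons also bearing one hydrogen, while its partner is an open chain with one hydrogen on the terminal carbon C3 and one on the terminal nitrogen N6: `[CH:3]#[N+:4][NH-:6].O=[N+]([O-])/[CH:1]=[CH:7]/C1CC1>>O=[N+]([O-])[C@@H:1]1[CH:3]=[N:4][NH:6][C@H:7]1C1CC1`. As drawn, from left to right, this step is a 1,3-dipolar cycloaddition of a nitrile imine to an alkene.

The nitrile imine `[CH:3]#[N+:4][NH-:6]` is a chain of three heavy atoms, with N4 between C3 and N6 and bearing no substituent. C3 is joined to N4 by a triple bond, and N4 is joined to N6 by a single bond. As drawn, N4 carries a formal positive charge and N6 a formal negative charge, and the molecule as a whole is neutral. In the alkene `O=[N+]([O-])/[CH:1]=[CH:7]/C1CC1`, C1 and C7 are joined by a double bond, with the nitro group and the cyclopropyl group drawn on opposite sides of it. The cyclopropyl group is a ring of three carbons, attached to C7 through one of them. Two bonds form in this step: C3-C1 joins the carbon end of the chain to the nitro-bearing carbon, and N6-C7 joins the nitrogen end to the cyclopropyl-bearing carbon. C3-N4 drops to a double bond, and C1-C7 drops to a single bond. At the saddle point, the reacting atoms C1, C3, N4, N6 and C7 form a ring of five atoms. The product `O=[N+]([O-])[C@@H:1]1[CH:3]=[N:4][NH:6][C@H:7]1C1CC1` contains a new ring of five atoms, closed by the two new bonds, and the formal charges on N4 and N6 are gone. C1 now bears the nitro group and one hydrogen, C7 bears the cyclopropyl group and one hydrogen, and both carbons are drawn as stereocentres.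

B3LYP-D3(BJ)/def2-SVP for energies, geometries and harmonic frequencies alike, ideal gases at 298.15 K and 1 atm each; in this class two molecules meet at the saddle point, and barriers count from the separated molecules. The Gibbs free energy of activation is the electronic barrier plus the changes in zero-point energy and thermal enthalpy, plus the entropy term, which is minus the temperature times the change in entropy. The barrier goes from 2.1 kcal/mol in electronic energy to 15.2 kcal/mol in free energy: by +13.1 kcal/mol. Two molecules become one unit at the saddle point, so free motion turns into vibration: the entropy term alone comes to +12.4 kcal/mol. In the 176 reactions counted for this class the median correction is +13.2 kcal/mol, four in five from +12.5 kcal/mol to +14.3 kcal/mol; here it lies inside that range. What to try on a further reaction of the class: add 13.2 kcal/mol, allow a margin of 1.1 kcal/mol; at least four cases in five stayed inside that. Here: 2.1 kcal/mol plus 13.2 kcal/mol makes 15.3 kcal/mol, against 15.2 kcal/mol computed: 0.1 kcal/mol apart, inside the margin.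

How often such an estimate holds was counted on some computed cases of the class; for further cases it may hold less often.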